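Question: for the loss of dihydrogen from `CC1=CCC[C@H]1O`, what would a reader of the structures alone forecast for the transition state and the barrier, and what does the calculation give?

The forecaster thought at once of a single pericyclic event, in which six electrons would shift around a ring of six atoms. The labelled reaction is `O[C@@H]1C[CH2:6][CH:4]=[C:7]1[CH3:1]>>O[C@@H]1C[CH:6]=[CH:4][C:7]1=[CH2:1].[H][H]`. As drawn, C1-H1 breaks at the methyl group and C6-H6 breaks at the ring carbon next to the double bond, while H1-H6 forms. The double bond C7-C4 drops to a single bond, C1-C7 rises to a double bond, and C4-C6 rises to a double bond. The products are the diene `C=C1C=CC[C@H]1O` and dihydrogen.

On the energy, the forecaster reasoned that two strong bonds from carbon to hydrogen would be given up for one bond between the hydrogens and one extra pi bond. It reasoned that the products should therefore lie above the reactant, and that the barrier should lie above that gap again. The forecaster judged that the hydroxyl group would disturb the barrier only slightly, since it was thought to stand outside the moving electrons. The forecaster expected a barrier typical of pericyclic hydrogen transfers of this kind.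

On the geometry, the forecaster expected both breaking bonds to be clearly stretched at the saddle point. Because the two bonds were thought to be alike in type, the stretching should be almost even. The forecaster expected C6-H6 to be the slightly longer of the two, since it thought the allylic ring hydrogen to be the more weakly held. On the position of the transition state the guess was central.

Now the calculation, geometry before energy. The reactant has C1-H1 measuring 1.10 Å in the reactant as the data set optimised it and C6-H6 measuring 1.10 Å. The saddle point shows 1.06 Å for H1-H6 and 1.52 Å for C1-H1 and 1.51 Å for C6-H6 at the transition state. The product side has H1-H6 measuring 0.75 Å in the products as the data set optimised them together.

A word on definitions comes next: by bond order is meant the Wiberg bond order in the IAO basis, by charge the IAO charge, at B3LYP-D3(BJ)/def2-SVP on the data set's geometries. On how far each breaking bond has come: C1-H1 stands at 52% of its change in bond order at the transition state, and C6-H6 stands at 53% of its change in bond order. For the new bond, H1-H6 stands at 43% of its change in bond order. Over all three, the three forming and breaking bonds have made 49% of their change in bond order on average. The carbon skeleton at the saddle point carries a C1-C7 bond order of 1.41, a C7-C4 bond order of 1.41 and a C4-C6 bond order of 1.40. The calculation also gives a synchronicity of 0.94 at the transition state.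

For the energies a convention is needed: what follows is electronic energy at B97-D3/def2-mSVP in the gas phase wherever nothing else is named, with each barrier counted from the reactant as the data set optimised it. The energies at B97-D3/def2-mSVP are those of the data set of Grambow, Pattanaik and Green; the set checked that the motion of the imaginary mode fits the bonds that change and reports no path followed down from the saddle point; bond orders, charges and any energy named at B3LYP-D3(BJ)/def2-SVP are ours, on the data set's geometries. The calculation gives a barrier of 80.0 kcal/mol in electronic energy at B97-D3/def2-mSVP in the gas phase (above the reactant as the data set optimised it). Between the two sides it gives a reaction energy of 31.1 kcal/mol in electronic energy at B97-D3/def2-mSVP in the gas phase (between the two sides as the data set optimised them). For the back reaction it gives a reverse barrier of 48.9 kcal/mol in electronic energy at B97-D3/def2-mSVP in the gas phase (above the products as the data set optimised them together, as one complex). On the same geometries the second method gives a barrier of 86.6 kcal/mol in electronic energy at B3LYP-D3(BJ)/def2-SVP//B97-D3/def2-mSVP in the gas phase (above the reactant as the data set optimised it).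

The verdicts follow, item by item. On the bond at the methyl group: the blind forecast of 1.50 Å for C1-H1 at the transition state came out 0.02 Å too short, which counts as a hit. On the bond at the ring carbon: the forecast of 1.53 Å for C6-H6 came out 0.02 Å too long, which counts as a hit. On the position of the saddle point: the blind forecast that the transition state would be central holds: this is a central transition state. On the height: the blind forecast of 65.0 kcal/mol for the barrier in electronic energy at B97-D3/def2-mSVP in the gas phase (above the reactant as the data set optimised it) came out 15.0 kcal/mol too low.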